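Question: for the step `Br[C:4]([CH:2]=[CH2:5])=[CH2:7].CC(C)(C)C[CH:1]=[O:9]>>CC(C)(C)C[C@H:1]1[CH2:7][C:4](Br)=[CH:2][CH2:5][O:9]1`, how high is the barrier, how long are the two forming bonds at the transition state, and where along the path does that transition state stand?

Seeing these structures, the forecaster thought the aldehyde a weak match for the diene. The step drawn here, read from left to right, is a hetero-Diels-Alder reaction of a diene with a heterodienophile. Partner A is `[CH2:5]=[CH:2][C:4](=[CH2:7])Br`, which bears C2, C4, C5 and C7, and partner B is `CC(C)(C)C[CH:1]=[O:9]`, which bears C1 and O9. Read off the drawing, C7 and C5 are the two terminal methylene carbons of partner A, C4 between C7 and C2 carries the bromine, and C1 in partner B carries the neopentyl chain and is double-bonded to O9. The bonds C7-C1 and C5-O9 form and close a six-membered ring of C1, C7, C4, C2, C5 and O9. C4-C2 rises to a double bond, while C7-C4, C2-C5 and C1-O9 drop to a single bond, and C4 keeps its bromine. The path in question is the exo one, with neopentyl as the reference group, and the reacting atoms form a ring of six at the transition state.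

The forecaster reasoned that the carbonyl group would be only weakly activated. It thought that the bromine on C4 would do little to raise the energy of the diene. It judged the pairing poorly matched, and it concluded that the barrier should stand above that of a pairing with an activated alkene. For the lengths, the forecaster reasoned that C1 should be the electron-poor end of the carbonyl group. It expected positive character to spread from the C7 side onto C4 and its bromine once C7 bonded to C1. It expected C7-C1 to be the shorter of the two forming bonds at the transition state, and it expected C5-O9 to be the longer one, since oxygen should be the weakly bonding end. It expected a moderately exothermic step, so the transition state should be central on the path.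

The calculation locates a saddle point with a single imaginary frequency of 534i cm-1. Along the path the bonds change in one stage. C7-C1 makes up 57% of the stretching of the two forming bonds in the imaginary mode, and C5-O9 makes up 43% of the stretching of the two forming bonds in the imaginary mode. The optimised structure has C7-C1 measuring 2.08 Å at the transition state, and the forecast of 2.10 Å for C7-C1 proved 0.02 Å too long, which counts as a hit. At the oxygen end the same structure has C5-O9 measuring 2.01 Å; the forecast of 2.45 Å for C5-O9 proved 0.44 Å too long. The guess that C7-C1 would be the shorter of the two forming bonds did not hold. The closed ring of the product has C7-C1 measuring 1.54 Å at the product end of the path and C5-O9 measuring 1.41 Å.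

Bond orders are Wiberg bond orders in the IAO basis and charges are IAO charges, at B3LYP-D3(BJ)/def2-SVP. In the diene frame the transition state carries C4-C2 with a bond order of 1.39 at the transition state, C7-C4 with a bond order of 1.42 and C2-C5 with a bond order of 1.47. The carbonyl group, for its part, has C1-O9 with a bond order of 1.44. How far have the new bonds come at that point? C7-C1 stands at 45% of its change in bond order, and C5-O9 stands at 36% of its change in bond order. On average the two forming bonds stand at 41% of their change in bond order, and the blind forecast that the transition state would be central holds: the saddle point is central. Charge has passed between the partners by this point: partner A has given up 0.17 e of charge at the transition state, and partner B has taken up 0.17 e of charge at the transition state. Between the frontier orbitals of the separate partners, the gap from the HOMO of partner A to the LUMO of partner B at B3LYP-D3(BJ)/def2-SVP, 5.9 eV, is larger than the gap from the HOMO of partner B to the LUMO of partner A at B3LYP-D3(BJ)/def2-SVP, 5.6 eV.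

Now the energies. For these, the setting, unless another is named: electronic energy, ωB97M-V/def2-TZVP//B3LYP-D3(BJ)/def2-SVP, the gas phase, with a barrier measured from the separated molecules. Across the whole step the calculation has a reaction energy of -28.7 kcal/mol in electronic energy between the separate, relaxed molecules of the two sides at ωB97M-V/def2-TZVP//B3LYP-D3(BJ)/def2-SVP in the gas phase. Broken into the cost of deforming each partner and the attraction between them, the 25.8 kcal/mol of electronic energy to distort partner A, the 12.2 kcal/mol of electronic energy to distort partner B and the electronic interaction energy of -18.2 kcal/mol between them add up to the barrier of 19.8 kcal/mol in electronic energy above the separated molecules at B3LYP-D3(BJ)/def2-SVP in the gas phase. For the height of the climb that the question asks about, the calculation gives a barrier of 25.6 kcal/mol in electronic energy above the separated molecules at ωB97M-V/def2-TZVP//B3LYP-D3(BJ)/def2-SVP in the gas phase. The blind forecast of 25.0 kcal/mol for the barrier in electronic energy above the separated molecules at ωB97M-V/def2-TZVP//B3LYP-D3(BJ)/def2-SVP in the gas phase proved 0.6 kcal/mol too low, which counts as a hit.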